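Here is today's step: `CO/[CH:6]=[CH:3]/[CH:8]=[CH:5]/C.O=C1OC[CH:1]=[CH:7]1>>CO[C@@H:6]1[CH:3]=[CH:8][C@H:5](C)[C@H:7]2C(=O)OC[C@@H:1]12`. The forecaster reasoned that the methoxy group on C6 would place the largest donor character at C5, the far end of the chain. It reasoned that the ester carbonyl would make C1 the most electron-poor carbon of the lactone's double bond. You can read the pairing off the labels: C5 meets C7 and C6 meets C1. The forecaster judged this pairing electronically mismatched.

So which forming bond should be the shorter one at the transition state? The forecaster expected C6-C1 to be shorter, because C1 would be the electrophilic carbon and the oxygen on C6 could stabilize positive character there. It expected C5-C7 to be the longer of the two. What about the barrier? The forecaster reasoned that counting free energy from separated molecules would add a penalty for lost translational and rotational freedom, and that the mismatched pairing would add more. And the look of the transition state? The forecaster pictured both forming bonds still long and the diene only partly distorted, and it concluded that the transition state would be central.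

Now you can open the calculation. The step drawn here, read from left to right, is a Diels-Alder reaction. Partner A is `C/[CH:5]=[CH:8]/[CH:3]=[CH:6]/OC`, which bears C3, C5, C6 and C8, and partner B is `O=C1[CH:7]=[CH:1]CO1`, which bears C1 and C7. At the transition state the reacting atoms form a ring of six atoms, and the shape is exo. The saddle point carries a single imaginary frequency of 487i cm-1. Along the path the bonds change in one stage.

Take the two new bonds one at a time. The optimised structure has a C5-C7 distance of 2.25 Å at the transition state, set against a C5-C7 distance of 1.53 Å at the product end of the path. The blind forecast of 2.35 Å for C5-C7 at the transition state was 0.10 Å too long, which counts as a hit. The remaining forming bond comes out with a C6-C1 distance of 2.15 Å, set against a C6-C1 distance of 1.54 Å at the product end of the path. The blind forecast of 2.20 Å for C6-C1 at the transition state was 0.05 Å too long, which counts as a hit.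

What of the bonding? To speak of it, the charges are IAO charges and the bond orders are of Wiberg's kind, in the IAO basis, at B3LYP-D3(BJ)/def2-SVP. The two forming bonds show a bond order of 0.35 for C5-C7 at the transition state and a bond order of 0.39 for C6-C1. In the drawing, C8-C3 rises to a double bond, while C5-C8, C3-C6 and C7-C1 each drop to a single bond. The transition state has a bond order of 1.42 for C8-C3, a bond order of 1.44 for C5-C8 and a bond order of 1.37 for C3-C6. Partner B's ring shows a bond order of 1.40 for C7-C1. How far along does that put the forming bonds? C5-C7 stands at 35% of its change in bond order, and C6-C1 stands at 41% of its change in bond order. On average the two forming bonds stand at 38% of their change in bond order. The pair comes with a synchronicity of 0.93 at the transition state. Follow the motion across the saddle point. C5-C7 makes up 48% of the stretching of the two forming bonds in the imaginary mode, and C6-C1 makes up 52% of the stretching of the two forming bonds in the imaginary mode. Where on the path does the transition state stand, then? The blind forecast that the transition state would be central does not hold: the transition state is early.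

Next, the orbitals. Partner A brings the HOMO of partner A at -5.5 eV at B3LYP-D3(BJ)/def2-SVP and the LUMO of partner A at -0.3 eV at B3LYP-D3(BJ)/def2-SVP. Partner B brings the HOMO of partner B at -7.6 eV at B3LYP-D3(BJ)/def2-SVP and the LUMO of partner B at -1.5 eV at B3LYP-D3(BJ)/def2-SVP. The gap from the HOMO of partner A to the LUMO of partner B at B3LYP-D3(BJ)/def2-SVP, 4.0 eV, is smaller than the gap from the HOMO of partner B to the LUMO of partner A at B3LYP-D3(BJ)/def2-SVP, 7.3 eV. How much charge crosses at the saddle point? Partner A has given up 0.14 e of charge at the transition state, and partner B has taken up 0.14 e of charge at the transition state.

Now for the energies. Unless something else is named, an energy here is a free energy (harmonic, 1 M) at ωB97M-V/def2-TZVP on geometries from B3LYP-D3(BJ)/def2-SVP in the gas phase and a barrier is counted from the separated molecules. Distorting the partners is the price of reaching this geometry, and the electronic distortion energy of partner A at B3LYP-D3(BJ)/def2-SVP in the gas phase, 21.8 kcal/mol, is larger than that of partner B, 13.4 kcal/mol. Against that stands an electronic interaction energy of -22.5 kcal/mol between the two distorted partners at the transition state at B3LYP-D3(BJ)/def2-SVP in the gas phase. The 21.8 kcal/mol of electronic energy to distort partner A, the 13.4 kcal/mol of electronic energy to distort partner B and the electronic interaction energy of -22.5 kcal/mol between them add up to the barrier of 12.7 kcal/mol in electronic energy above the separated molecules at B3LYP-D3(BJ)/def2-SVP in the gas phase. The step as a whole comes to a reaction energy of -21.6 kcal/mol between the separate, relaxed molecules of the two sides, in free energy (harmonic, 1 M) at ωB97M-V/def2-TZVP//B3LYP-D3(BJ)/def2-SVP in the gas phase. How high is the climb in free energy? The calculation gives a barrier that comes to 33.9 kcal/mol above the separated molecules, in free energy (harmonic, 1 M) at ωB97M-V/def2-TZVP//B3LYP-D3(BJ)/def2-SVP in the gas phase. The blind forecast of 31.0 kcal/mol for the barrier in free energy (harmonic, 1 M) above the separated molecules at ωB97M-V/def2-TZVP//B3LYP-D3(BJ)/def2-SVP in the gas phase was 2.9 kcal/mol too low.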